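On the board we have `COC(=O)[C:8]1=[C:6](c2cccc(F)c2)[CH2:9][S:5](=O)(=O)[CH2:4]1>>COC(=O)[C:8]([C:6](c1cccc(F)c1)=[CH2:9])=[CH2:4].O=[S:5]=O`. Let us read the drawing slowly. The ester group sits on C8 and the fluorophenyl group on C6, and a double bond joins these two ring carbons. C4 and C9 are plain methylene carbons, each bound to S5, and S5 carries two oxygens. Neither substituent stands on a carbon bound to S5. The ring has five members. The step drawn here, read from left to right, is a cheletropic loss of sulfur dioxide from a 3-sulfolene to a diene. So C4-S5 and C9-S5 break, C9-C6 rises to a double bond, C8-C4 rises to a double bond, and C6-C8 drops to a single bond.

From the structures one would expect the barrier to come chiefly from stretching two carbon-sulfur bonds at once before the new pi bonds are formed. The forecaster reasoned that both substituents should conjugate with the developing diene and should lower the barrier a little. It reasoned that a diene with groups on both inner carbons would have to twist, and that this would limit its conjugation. The forecaster argued that two sigma bonds traded for two pi bonds and one small stable molecule would still leave the products uphill in electronic energy.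

So how high is the climb? First we fix how we count: barriers are counted from the reactant at its lowest located minimum; unless something else is named they are given in electronic energy, in the gas phase, at ωB97M-V/def2-TZVP//B3LYP-D3(BJ)/def2-SVP. The calculation arrives at a barrier of 33.3 kcal/mol in electronic energy above the reactant at its lowest located minimum at ωB97M-V/def2-TZVP//B3LYP-D3(BJ)/def2-SVP in the gas phase. On the height of the climb, the blind forecast of 34.0 kcal/mol for the barrier in electronic energy above the reactant at its lowest located minimum at ωB97M-V/def2-TZVP//B3LYP-D3(BJ)/def2-SVP in the gas phase was 0.7 kcal/mol too high, which counts as a hit.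

We can also move the zero to where the path itself begins. Then we read a barrier of 33.4 kcal/mol in electronic energy above the minimum at the reactant end of the path at ωB97M-V/def2-TZVP//B3LYP-D3(BJ)/def2-SVP in the gas phase.

Now we keep the structures and change the method. We start from a barrier of 19.7 kcal/mol in electronic energy above the reactant at its lowest located minimum at B3LYP-D3(BJ)/def2-SVP in the gas phase. Next comes a barrier of 23.1 kcal/mol in electronic energy above the reactant at its lowest located minimum at B3LYP-D3(BJ)/6-31G(d)//B3LYP-D3(BJ)/def2-SVP in the gas phase. Set against B3LYP-D3(BJ)/def2-SVP, B3LYP-D3(BJ)/6-31G(d)//B3LYP-D3(BJ)/def2-SVP raises the barrier, counted from the reactant at its lowest located minimum, by 3.4 kcal/mol, both in electronic energy in the gas phase. After that we have a barrier of 25.6 kcal/mol in electronic energy above the reactant at its lowest located minimum at B3LYP-D3(BJ)/def2-TZVP//B3LYP-D3(BJ)/def2-SVP in the gas phase. Set against B3LYP-D3(BJ)/def2-SVP, B3LYP-D3(BJ)/def2-TZVP//B3LYP-D3(BJ)/def2-SVP raises the barrier, counted from the reactant at its lowest located minimum, by 5.9 kcal/mol, both in electronic energy in the gas phase.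

Last, we surround the molecule with a continuum. Going from the gas phase to a conductor-like polarizable continuum model of acetonitrile at B3LYP-D3(BJ)/def2-SVP, in electronic energy, raises the barrier, counted from the reactant at its lowest located minimum, by 2.2 kcal/mol. Alongside it, going from the gas phase to the SMD (solvation model based on density) continuum model of acetonitrile at B3LYP-D3(BJ)/def2-SVP, in electronic energy, raises the barrier, counted from the reactant at its lowest located minimum, by 2.3 kcal/mol. For the second solvent, going from the gas phase to a conductor-like polarizable continuum model of toluene at B3LYP-D3(BJ)/def2-SVP, in electronic energy, raises the barrier, counted from the reactant at its lowest located minimum, by 1.3 kcal/mol, and going from the gas phase to the SMD (solvation model based on density) continuum model of toluene at B3LYP-D3(BJ)/def2-SVP, in electronic energy, raises the barrier, counted from the reactant at its lowest located minimum, by 1.3 kcal/mol.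

Where does the step lead? The path ends at a reaction energy of 11.7 kcal/mol in electronic energy between the minima at the two ends of the path at ωB97M-V/def2-TZVP//B3LYP-D3(BJ)/def2-SVP in the gas phase. Our starting method has a reaction energy of -1.4 kcal/mol in electronic energy between the minima at the two ends of the path at B3LYP-D3(BJ)/def2-SVP in the gas phase. We finish with a reaction energy of 16.7 kcal/mol in electronic energy between the separate, relaxed molecules of the two sides at ωB97M-V/def2-TZVP//B3LYP-D3(BJ)/def2-SVP in the gas phase. The blind forecast of 16.0 kcal/mol for the reaction energy in electronic energy between the separate, relaxed molecules of the two sides at ωB97M-V/def2-TZVP//B3LYP-D3(BJ)/def2-SVP in the gas phase was 0.7 kcal/mol too low, which counts as a hit.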